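What does the step `CC(=O)[N-:3]/[N+:6](C)=[N:5]/C.FC(F)(F)[C:4]#[CH:2]>>CC(=O)[N:3]1[N:6](C)[N:5](C)[C:4](C(F)(F)F)=[CH:2]1` make of its two reactants, and which bonds are new on the product side? An acetyl group sits on N3 of `C/[N:5]=[N+:6](\C)[N-:3]C(C)=O`, a chain of three nitrogens, and N3 bears the formal negative charge; a methyl group sits on the central N6, which bears the formal positive charge; a second methyl group sits on N5, joined to N6 by a double bond. The partner `[CH:2]#[C:4]C(F)(F)F` is an alkyne with a triple bond between C4, which bears the trifluoromethyl group, and C2, which bears one hydrogen. As drawn, from left to right, this step is a 1,3-dipolar cycloaddition of an azimine to an alkyne. On the product side stands `CC(=O)[N:3]1[CH:2]=[C:4](C(F)(F)F)[N:5](C)[N:6]1C`, a neutral five-membered ring of three nitrogens and two carbons. Two bonds are new: N5-C4 forms between the nitrogen end with the methyl group and the carbon with the trifluoromethyl group, and N3-C2 forms between the nitrogen end with the acetyl group and the carbon with the hydrogen. No bond breaks as drawn. N5-N6 drops to a single bond, and C4-C2 drops to a double bond. The formal charges on N3 and N6 are absent from the product as drawn. A reaction energy is the difference between the separate, relaxed molecules of the two sides; the two levels differ in how the energy is computed, not in the structures: the geometries are those of B3LYP-D3(BJ)/def2-SVP; the energies are electronic, in the gas phase. This step's reaction energy is -63.1 kcal/mol at B3LYP/def2-SVP and -70.5 kcal/mol at B3LYP-D3(BJ)/def2-SVP: the reaction energy shifts by -7.4 kcal/mol. In this class, with 413 steps counted, the shift has its median at -8.1 kcal/mol; -9.8 kcal/mol to -6.8 kcal/mol holds eight of ten; this step, one of those counted, lies inside that span. Given a further step of the class, the estimate of the reaction energy at B3LYP-D3(BJ)/def2-SVP is the value at B3LYP/def2-SVP less 8.1 kcal/mol, with a margin of 1.7 kcal/mol, as far as that span reaches from the median; the margin is on the shift between the two levels alone, not on how accurate either level is. This step by the rule: -63.1 kcal/mol less 8.1 kcal/mol comes to -71.2 kcal/mol, against -70.5 kcal/mol at B3LYP-D3(BJ)/def2-SVP, 0.7 kcal/mol away, inside the margin. B3LYP-D3(BJ)/def2-SVP puts this step's reaction energy too low: on the same geometries ωB97M-V/def2-TZVP gives -68.0 kcal/mol.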